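Start with the groups around the reacting atoms in `O=[S@:6](c1cccc(Cl)c1)[O:2][CH2:3][CH:8]=[CH2:9]>>O=[S@@:6](c1cccc(Cl)c1)([CH2:9][CH:8]=[CH2:3])=[O:2]`. As drawn, from left to right, this step is a [2,3] rearrangement of an allyl sulfinate to an allyl sulfone. What sits on sulfur? S6 carries a doubly bonded oxygen, a meta-chlorophenyl ring and the single-bonded O2, three groups in all. And what lies beyond O2? You find an allyl chain: C3 is a methylene carbon bonded to O2, C8 is the inner alkene carbon with one hydrogen, and C9 is the methylene end of the alkene. Which bonds change? C3-O2 breaks and C9-S6 forms, a new bond from sulfur to that methylene end. O2-S6 rises to a double bond, leaving sulfur with two doubly bonded oxygens and four groups in all. C9-C8 drops to a single bond and C8-C3 rises to a double bond, with C3 now the methylene end of the alkene. What ring do the reacting atoms form at the saddle point? S6, O2, C3, C8 and C9 make a ring of five atoms. On geometries from B3LYP-D3(BJ)/def2-SVP throughout: electronic energies in the gas phase, with barriers from the reactant at its lowest located minimum. This step's barrier reads 38.6 kcal/mol at M06-2X/def2-TZVP and 37.2 kcal/mol at ωB97M-V/def2-TZVP, a move by -1.4 kcal/mol. The class's own record, 38 steps computed alike: a median move of -1.4 kcal/mol, eight of ten from -1.8 kcal/mol to -1.1 kcal/mol: this step lies inside that span. For a next step of this class computed alike, add the class's median to its barrier at M06-2X/def2-TZVP and allow 0.4 kcal/mol either way for the barrier at ωB97M-V/def2-TZVP: it held in eight of ten or more of these steps. Two distances for this step: 1.4 kcal/mol between its barriers at M06-2X/def2-TZVP and at ωB97M-V/def2-TZVP as they stand, 0.0 kcal/mol once the median is added (37.2 kcal/mol): the latter is within the allowance. None of the 38 steps counted is this step.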